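`CO[B:7](OC)[C@@H:6]1[CH:4]=[CH:9][CH:3]=[C:2]1Br`

To make B7-C2 and break B7-C6 in `CO[B:7](OC)[C@@H:6]1[CH:4]=[CH:9][CH:3]=[C:2]1Br>>CO[B:7](OC)[C@:2]1(Br)[CH:6]=[CH:4][CH:9]=[CH:3]1`, which bonds of the ring must change, and what barrier does the step have? The step drawn here, read from left to right, is a [1,5]-sigmatropic shift of a boryl group around a cyclopentadiene ring. The reactant `CO[B:7](OC)[C@@H:6]1[CH:4]=[CH:9][CH:3]=[C:2]1Br` is a cyclopentadiene whose five ring carbons run C6, C4, C9, C3, C2. C6 is its one saturated ring carbon: it bears a hydrogen and the boron atom B7, which carries two methoxy groups. C2 is the ring neighbour of C6 and carries a bromine atom. The ring double bonds are C4-C9 and C2-C3. With the boron on C2, C2-C3 drops to a single bond and C9-C4 drops to a single bond. C6-C4 rises to a double bond and C3-C9 rises to a double bond. In the product `CO[B:7](OC)[C:2]1(Br)[CH:6]=[CH:4][CH:9]=[CH:3]1`, C2 is the saturated ring carbon and bears the bromine atom and the dimethoxyboryl group, and C6 is a doubly bonded ring carbon that bears a hydrogen alone. Counted from the reactant at its lowest located minimum: electronic energies, gas phase, geometries from B3LYP-D3(BJ)/def2-SVP throughout. This step's barrier reads 19.8 kcal/mol at B3LYP-D3(BJ)/def2-SVP and 19.9 kcal/mol at ωB97M-V/def2-TZVP, a move by +0.1 kcal/mol. In its class, 61 steps computed alike, the same change comes to -1.1 kcal/mol in the median and to between -2.2 kcal/mol and -0.4 kcal/mol in eight of ten: this step lies over the upper end of that span. The barrier at ωB97M-V/def2-TZVP of a next step computed alike is estimated by its barrier at B3LYP-D3(BJ)/def2-SVP with the class's median added, give or take 1.1 kcal/mol: it held in eight of ten or more of these steps. If nothing is added, this step's barrier at B3LYP-D3(BJ)/def2-SVP is 0.1 kcal/mol off the one at ωB97M-V/def2-TZVP; once the median is added the distance is 1.2 kcal/mol (the sum: 18.7 kcal/mol): outside the allowance; on this step the median added makes the miss larger, not smaller. This step does not belong to the 61 steps counted.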